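Let me read the drawing. Both reactants, `CC[C@H:3]1[CH:1]=[CH:2][CH2:7][N:9]=[N:6]1` and `[CH:2]1=[CH:1][C@@H:3](c2ccoc2)[N:6]=[N:9][CH2:7]1`, are six-membered rings with the same skeleton. Going round the ring I meet C3, C1, C2, C7, N9 and N6. C1 and C2 share the carbon-carbon double bond. N9 and N6 share the nitrogen-nitrogen double bond. C3 carries the group that varies: ethyl in one member, 3-furyl in the other. C7 is a plain methylene in both. I now commit to the bonds. C3-N6 breaks. C7-N9 breaks. Dinitrogen leaves, and an open diene stays behind. C3-C1 rises to a double bond. C2-C7 rises to a double bond. C1-C2 drops to a single bond. N6-N9 rises to a triple bond. The varied group therefore sits directly on an atom that loses a bond, and it stays on the diene at the C3 end.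

What should this change do? The forecaster reasoned that electron density would develop at the carbons losing nitrogen. It argued that a group on C3 able to delocalize this density would stabilize the transition state. The forecaster pictured C3 moving toward planarity as C3-N6 stretched. It expected the 3-furyl ring to come into conjugation with the emerging C3-C1 double bond. That conjugation should favour the transition state over the reactant, with its tetrahedral C3. The ethyl group was thought to offer only weak stabilization. The forecaster concluded that the 3-furyl member would have the lower barrier. It also judged that the gap would stay moderate, since bond breaking should be only partly advanced at the transition state.

Unless something else is named, an energy here is an electronic energy at ωB97M-V/def2-TZVP on geometries from B3LYP-D3(BJ)/def2-SVP in the gas phase, and a barrier is counted from the reactant at its lowest located minimum. The blind forecast that the 3-furyl member would have the lower barrier holds: the barrier in electronic energy above the reactant at its lowest located minimum at ωB97M-V/def2-TZVP//B3LYP-D3(BJ)/def2-SVP in the gas phase for the ethyl member, 15.6 kcal/mol, is higher than that for the 3-furyl member, 12.9 kcal/mol. As for the size, the blind forecast of 3.0 kcal/mol for the gap by which the 3-furyl member would lie below the other, both barriers taken in electronic energy above the reactant at its lowest located minimum at ωB97M-V/def2-TZVP//B3LYP-D3(BJ)/def2-SVP in the gas phase, came out 0.3 kcal/mol too large, which counts as a hit. I carry this difference into the transition states: the barrier in electronic energy above the reactant at its lowest located minimum at ωB97M-V/def2-TZVP//B3LYP-D3(BJ)/def2-SVP in the gas phase of the ethyl member lies 2.7 kcal/mol above that of the 3-furyl member.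

Now I look at each transition state, one bond at a time. By bond order is meant the Wiberg bond order in the IAO basis, at B3LYP-D3(BJ)/def2-SVP. I start with C3-N6, the bond on the carbon that carries the group. The two members are about the same in the mean share of their change in bond order that the two breaking bonds have made and the share of its change in bond order that C3-N6 has made, all at the transition state. That leaves C7-N9, at the other end of the diene. The share of its change in bond order that C7-N9 has made at the transition state of the 3-furyl member, 30%, is smaller than that at the transition state of the ethyl member, 43%. I set the two breaking bonds of the ethyl member side by side: at the transition state of the ethyl member, C7-N9 and C3-N6 are about equally far along. How evenly do the bonds change in each member? The synchronicity at the transition state of the ethyl member, 0.96, is larger than that at the transition state of the 3-furyl member, 0.82. Where does each step end? The reaction energy in electronic energy between the separate, relaxed molecules of the two sides at ωB97M-V/def2-TZVP//B3LYP-D3(BJ)/def2-SVP in the gas phase for the 3-furyl member, -39.5 kcal/mol, is lower than that for the ethyl member, -36.9 kcal/mol. I also look at a second pair of barriers: the barrier in electronic energy above the reactant at its lowest located minimum at B3LYP-D3(BJ)/def2-SVP in the gas phase for the ethyl member, 12.2 kcal/mol, is higher than that for the 3-furyl member, 8.5 kcal/mol. In this pair, which share of bond change goes with the barrier?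

In this pair the lower barrier in electronic energy above the reactant at its lowest located minimum at ωB97M-V/def2-TZVP//B3LYP-D3(BJ)/def2-SVP in the gas phase goes with the smaller share of its change in bond order that C7-N9 has made at the transition state.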